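At the reactant end of the path every bond is still as drawn on the left of this reaction: `CCC/[C:4](C)=[S+:7]/[O-:2].FC(F)C[C:3]#[CH:6]>>CCC[C@:4]1(C)[S:7][O:2][CH:6]=[C:3]1CC(F)F`. The step drawn here, read from left to right, is a 1,3-dipolar cycloaddition of a sulfine (a thiocarbonyl oxide) to an alkyne. This sulfine has two forms, and this step starts from the one with the larger group on carbon across from the oxygen; its barrier and reaction energy count from that form alone.

The sulfine is a chain of three atoms, C4, S7 and O2. C4 carries a methyl group and a propyl group and is joined to S7 by a double bond. S7 carries the positive formal charge and is joined to O2, which carries the negative one. The alkyne has its triple bond between C3 and C6. C6 is the terminal carbon and bears a hydrogen, while C3 bears a methylene group that leads on to a carbon with two fluorines.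

The drawn product tells which bonds must change. Two bonds form, C4-C3 and O2-C6. C4, S7, O2, C6 and C3 then make up a ring of five atoms. C4-S7 drops to a single bond, and the triple bond C3-C6 ends up as the ring's double bond. The propyl group and the methyl group stay on C4, the methylene group stays on C3, and C6 keeps its hydrogen.

Two things are open: where the transition state lies and how high it stands. Here by bond order is meant the Wiberg bond order in the IAO basis, and energies are given in electronic energy at B3LYP-D3(BJ)/def2-SVP in the gas phase and a barrier is counted from the complex of the two partners, unless something else is named. Two atom pairs are the ones to watch: C4 with C3, and O2 with C6. How far apart do they stand at a point near the start of the stretch? At 4% of the stretch of the path in which the bonds change, the electronic energy at B3LYP-D3(BJ)/def2-SVP in the gas phase is 11.9 kcal/mol above the complex of the two partners, with C4-C3 at 2.67 Å (bond order 0.06), O2-C6 at 2.44 Å (0.08).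

The path has a single stage. Where along the stretch does the transition state lie? The transition state lies at 39% of the stretch of the path in which the bonds change. Does that place count as early or late? Early or late is judged here by the bond orders: on average the two forming bonds have come 32% of their way at the transition state (early under 40%, late over 60%), which makes it early; the place on the way, in per cent of the stretch, is a second measure.

How high does the transition state stand? The calculation gives a barrier of 21.2 kcal/mol above the complex of the two partners, in electronic energy at B3LYP-D3(BJ)/def2-SVP in the gas phase. Beside it stands a barrier of 29.1 kcal/mol above the complex of the two partners, in electronic energy at ωB97M-V/def2-TZVP//B3LYP-D3(BJ)/def2-SVP in the gas phase.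

The atoms C4, C3, O2 and C6 remain to be followed beyond the transition state. What lengths and bond orders do C4-C3 and O2-C6 have at the middle of the stretch? At 50% of the stretch of the path in which the bonds change, the electronic energy at B3LYP-D3(BJ)/def2-SVP in the gas phase is 19.2 kcal/mol above the complex of the two partners, with C4-C3 at 2.20 Å (bond order 0.46), O2-C6 at 1.92 Å (0.51). The point at 50% of that stretch is not the path's end: its energy stands 72.0 kcal/mol above the minimum at the product end of the path. The step has a reaction energy of -52.8 kcal/mol between the minima at the two ends of the path, in electronic energy at B3LYP-D3(BJ)/def2-SVP in the gas phase. A basis as small as def2-SVP describes oxidised sulfur poorly. On the same geometries the more reliable ωB97M-V/def2-TZVP gives this step a reaction energy of -42.7 kcal/mol.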